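Reading the drawn structures first, phenyl member `C[C:5]1=[C:7](c2ccccc2)[C@@H:1]2CC[C@H:2]1[C:3]2=[O:9]` and formyl member `C[C:5]1=[C:7](C=O)[C@H:1]2CC[C@@H:2]1[C:3]2=[O:9]`: C3 carries O9 and bridges C1 and C2. C1 and C2 are also linked by a two-carbon chain and through the C7-C5 double bond. C5 bears a methyl group. C7 bears the varied group, phenyl in one member and formyl in the other. C7 is bonded to C1, and C5 is bonded to C2. C1-C3 and C2-C3 break, carbon monoxide leaves, C3-O9 rises to a triple bond, C1-C7 and C5-C2 rise to double bonds, and C7-C5 drops to a single bond. The one change sits on C7, an atom next to C1, which gives up its bond to C3.

The forecaster reasoned that carbon monoxide would leave as a donor, feeding its carbon lone pair into the emerging diene. A group pulling density out of that diene should stabilise the transition state and lower the barrier. The formyl group was thought to do this strongly. The phenyl group should be a weaker acceptor, and the forecaster expected the methyl group on C5 to twist it out of plane. The small formyl group should suffer no such twist. Both groups should also stabilise the reactant somewhat. The forecaster expected the formyl member to benefit more at the transition state and to have the lower barrier, and it guessed a figure for the gap.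

What follows is electronic energy at ωB97M-V/def2-TZVP on geometries from B3LYP-D3(BJ)/def2-SVP in the gas phase wherever nothing else is named, with each barrier counted from the reactant at its lowest located minimum. The order of the two barriers: the blind forecast that the formyl member would have the lower barrier holds: the barrier in electronic energy above the reactant at its lowest located minimum at ωB97M-V/def2-TZVP//B3LYP-D3(BJ)/def2-SVP in the gas phase for the formyl member, 38.0 kcal/mol, is lower than that for the phenyl member, 39.6 kcal/mol. The blind forecast of 1.5 kcal/mol for the gap by which the formyl member would lie below the other, both barriers taken in electronic energy above the reactant at its lowest located minimum at ωB97M-V/def2-TZVP//B3LYP-D3(BJ)/def2-SVP in the gas phase, came out 0.1 kcal/mol too small, which counts as a hit. As one difference between the members, the barrier in electronic energy above the reactant at its lowest located minimum at ωB97M-V/def2-TZVP//B3LYP-D3(BJ)/def2-SVP in the gas phase of the formyl member lies 1.6 kcal/mol below that of the phenyl member.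

Now the transition states. The varied group stands on C7, and C7 is bonded to C1. The next bond to ask about is C1-C3. The optimised structures have C1-C3 at 2.04 Å at the transition state of the phenyl member and C1-C3 at 2.01 Å at the transition state of the formyl member. The other bond to the leaving carbon is C2-C3, on the side of C5 and its methyl group. For that bond, C2-C3 at the transition state of the phenyl member, 2.16 Å, is shorter than that bond at the transition state of the formyl member, 2.23 Å. Each member on its own: C1-C3 at the transition state of the phenyl member, 2.04 Å, is shorter than C2-C3, 2.16 Å. C2-C3 at the transition state of the formyl member, 2.23 Å, is longer than C1-C3, 2.01 Å.

For what comes next, by bond order is meant the Wiberg bond order in the IAO basis, at B3LYP-D3(BJ)/def2-SVP. The two members are about the same in the share of its change in bond order that C1-C3 has made and the share of its change in bond order that C2-C3 has made, all at the transition state, and the transition state is central in both members.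

The step ends at the diene `CC1=CCCC=C1c1ccccc1` or `CC1=CCCC=C1C=O`, plus carbon monoxide. The reaction energy in electronic energy between the separate, relaxed molecules of the two sides at ωB97M-V/def2-TZVP//B3LYP-D3(BJ)/def2-SVP in the gas phase for the formyl member, 8.8 kcal/mol, is lower than that for the phenyl member, 10.3 kcal/mol. Back to the barriers for a moment: the barrier in electronic energy above the reactant at its lowest located minimum at B3LYP-D3(BJ)/def2-SVP in the gas phase for the phenyl member, 36.6 kcal/mol, is higher than that for the formyl member, 34.3 kcal/mol.

Does the C2-C3 distance at the transition state go along with the barrier in this pair?

In this pair the lower barrier in electronic energy above the reactant at its lowest located minimum at ωB97M-V/def2-TZVP//B3LYP-D3(BJ)/def2-SVP in the gas phase goes with the longer C2-C3 distance at the transition state.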